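Start with what you can read off the drawing, the groups on and next to the reacting atoms, and keep the whole reaction in front of you: `CC(=O)[N-:2]/[N+:4](C)=[N:5]/C.C1CC1[CH:6]=[CH2:3]>>CC(=O)[N:2]1[N:4](C)[N:5](C)[CH2:3][C@@H:6]1C1CC1`. The step drawn here, read from left to right, is a 1,3-dipolar cycloaddition of an azimine to an alkene.

Take the left-hand molecule, `C/[N:5]=[N+:4](\C)[N-:2]C(C)=O`, a chain of three nitrogens. What does each nitrogen carry? N2, at one end, bears an acetyl group and the formal negative charge. N4, in the middle, bears a methyl group and the formal positive charge; it is joined to N2 by a single bond and to N5 by a double bond. N5, at the other end, bears a methyl group of its own.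

Now the partner, `[CH2:3]=[CH:6]C1CC1`. Its double bond runs between C6 and C3. C6 carries one hydrogen and a cyclopropyl group, a three-membered carbon ring. C3 is a methylene end with two hydrogens.

Which bonds change? Two bonds form. N5-C3 is a new bond, joining one end of the nitrogen chain to the methylene end. N2-C6 is a new bond, joining the other end of the chain to the carbon that holds the cyclopropyl group. N5-N4 drops to a single bond, and C3-C6 drops to a single bond. The transition state of this step has the endo shape.

What do you get? A five-membered ring of three nitrogens and two carbons, N2, N4, N5, C3 and C6, with no formal charges left. N2 bears the acetyl group, N4 and N5 a methyl group each, and C6, now a stereocentre, the cyclopropyl group.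

The geometries come from B3LYP-D3(BJ)/def2-SVP; the barriers, electronic energies in the gas phase, count from the separated molecules. The barrier of this step: 5.4 kcal/mol at B3LYP-D3(BJ)/def2-SVP; 12.8 kcal/mol at ωB97M-V/def2-TZVP; the move, +7.4 kcal/mol. Eight of ten of the 154 steps of its class computed alike show a move between +5.4 kcal/mol and +9.5 kcal/mol, with a median of +7.6 kcal/mol: this step lies inside that span. A next step of this class computed alike: its barrier at B3LYP-D3(BJ)/def2-SVP plus the class's median, give or take 2.2 kcal/mol, is what to expect at ωB97M-V/def2-TZVP: it held in eight of ten or more of these steps. Held against this step: the sum, 13.0 kcal/mol, lies 0.2 kcal/mol from the barrier at ωB97M-V/def2-TZVP, 12.8 kcal/mol: inside the allowance.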